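Let us put the bonds on the board before anything else. In `N[C:4](N)([NH:2][CH3:7])[CH2:9]O` the hydrogen H7 sits on the carbon C7 next to N2, and C4 carries the carbon C9 with its oxygen. On the other side of the arrow we draw `N[C-:4](N)[NH+:2]=[CH2:7]` and `O[CH3:9]`. So C9-H7 forms, while C4-C9 breaks and C7-H7 breaks. One molecule goes in and two fragments come out; H7 travels from C7 to C9 as C9 leaves C4. Which other reactions change these same bonds, and what can they tell us before we look at our own saddle point?

The class is defined by the bonds that form, break and change their bond order (C9-H7 forms, C4-C9 and C7-H7 break, and C4-N2 changes its bond order, though in the resonance form drawn here it is N2-C7 that goes from a single to a double bond), by one reactant molecule and by the RGD1 data set, computed anew at B3LYP-D3(BJ)/def2-SVP; nothing else is shared by rule. The numbers of the class are counted over 43 of the reactions of this class from the RGD1 data set that we have computed anew, each with a path of our own that joins its two ends.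

We begin with geometry. How stretched are the three bonds at the saddle points of that set? For the hydrogen's old bond we find a 10th-percentile C7-H7 length of 1.31 Å at the transition states of the class and a 90th-percentile C7-H7 length of 1.51 Å. For the other two bonds the upper ends of the spread are a 90th-percentile C9-H7 length of 1.53 Å and a 90th-percentile C4-C9 length of 2.70 Å.

Now we let the card speak for our molecule, bond by bond, and set the optimised saddle point beside it. For the new bond to hydrogen, the class card's estimate of 1.47 Å for C9-H7 at the transition state, made without this reaction, came out 0.05 Å too short. The structure itself shows a C9-H7 distance of 1.52 Å at the transition state. For the carbon-carbon bond, the class card's estimate of 2.60 Å for C4-C9 at the transition state, made without this reaction, came out 0.17 Å too short. Our own geometry has a C4-C9 distance of 2.77 Å at the transition state. For the bond that gives up the hydrogen, the class card's estimate of 1.35 Å for C7-H7 at the transition state, made without this reaction, came out 0.02 Å too short. At our own saddle point we find a C7-H7 distance of 1.37 Å at the transition state.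

How do the three changes stand relative to one another along the path? We need a yardstick for that: by bond order is meant the Wiberg bond order in the IAO basis, at B3LYP-D3(BJ)/def2-SVP. On that yardstick, C4-C9 is further along than C9-H7 at the transition state, and C4-C9 is further along than C7-H7 at the transition state. As for where the top of the path lies between its ends, the saddle point is central.

Only now do we turn to the energies, and we fix the convention once: barriers are counted from the minimum at the reactant end of the path; unless something else is named they are given in electronic energy, in the gas phase, at ωB97M-V/def2-TZVP//B3LYP-D3(BJ)/def2-SVP. What does the set offer as an anchor? It has a median barrier of the class of 83.9 kcal/mol in electronic energy above the minimum at the reactant end of the path. How good is such a median as a predictor within its own set? Tested on itself, the card shows a mean absolute error of 5.2 kcal/mol for the card's own estimate of the barrier in electronic energy (the median of the other members), each member left out in turn. In the same test, for 28% of the members the left-out estimate lies within two kcal/mol of the calculated barrier.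

Then our case. For this reaction, the class card's estimate of 84.1 kcal/mol for the barrier in electronic energy above the minimum at the reactant end of the path at ωB97M-V/def2-TZVP//B3LYP-D3(BJ)/def2-SVP in the gas phase, made without this reaction, came out 10.9 kcal/mol too high. What does the path cost from end to end? Between reactant and the two fragments the calculation finds a reaction energy of 50.0 kcal/mol in electronic energy between the minima at the two ends of the path at ωB97M-V/def2-TZVP//B3LYP-D3(BJ)/def2-SVP in the gas phase. And for the climb itself we write on the board a 73.2 kcal/mol barrier in electronic energy above the minimum at the reactant end of the path at ωB97M-V/def2-TZVP//B3LYP-D3(BJ)/def2-SVP in the gas phase.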